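Student: Could you walk me through how this open chain closes to a ring?

Tutor: Gladly. We begin at the reactant end of the path, with the atoms bonded as drawn on the left: `C[C:8](=[CH2:3])[C-:5](c1cc(F)cc(F)c1)[N+:4](C)=[CH2:9]>>C[C:8]1=[C:5](c2cc(F)cc(F)c2)[N:4](C)[CH2:9][CH2:3]1`. Take the reactant atom by atom. C3 is a methylene end, joined by a double bond to C8. C8 carries a methyl group and is joined by a single bond to C5. C5 bears the formal negative charge and a phenyl ring with two fluorine atoms. N4 is bonded to C5, bears the formal positive charge and carries a methyl group. N4 is joined by a double bond to C9, the other methylene end. So the chain runs C3, C8, C5, N4, C9, with a methylene at each end.

Now the right-hand structure. The product holds a five-membered ring. Its ring atoms are N4, C5, C8, C3 and C9. The formal charges are gone, and N4 carries three single bonds, to its methyl group, to C5 and to C9. The double bond of the product lies between C5 and C8, inside the ring. The methyl group on C8 and the fluorinated ring on C5 stay where they were. Bond by bond, C9-C3 forms. C5-C8 rises to a double bond. N4-C9 drops to a single bond, and C8-C3 drops to a single bond.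

As drawn, from left to right, this step is a 1,5-electrocyclisation of a C-vinyl azomethine ylide.

Two conventions come next. The level is B3LYP-D3(BJ)/def2-SVP in the gas phase, the energies are given in electronic energy and a barrier is counted from the minimum at the reactant end of the path, unless something else is named. Bond orders are Wiberg bond orders in the IAO basis.

The pair to watch is C9 and C3, the two methylene ends. Once 25% of the stretch of the path in which the bonds change lies behind, the electronic energy at B3LYP-D3(BJ)/def2-SVP in the gas phase has come to 8.0 kcal/mol above the minimum at the reactant end of the path; C9-C3 measures 2.52 Å (bond order 0.34).

Where does the transition state lie? 29% of the stretch of the path in which the bonds change lies before the transition state. Judged by how far the bond change has come at the transition state, 28% (under 40% early, over 60% late), the transition state is early; the per cent of the stretch says where it lies on the way, which is another measure.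

How high does the path stand there? The calculation finds a barrier that comes to 8.1 kcal/mol in electronic energy above the minimum at the reactant end of the path at B3LYP-D3(BJ)/def2-SVP in the gas phase. Beside it stands a barrier that comes to 8.3 kcal/mol in electronic energy above the minimum at the reactant end of the path at ωB97M-V/def2-TZVP//B3LYP-D3(BJ)/def2-SVP in the gas phase. The path has a single stage.

And where on the stretch does the change in C9-C3 reach its midpoint? C9-C3 is half changed at 46% of the stretch of the path in which the bonds change.

Now look again at the atoms C9 and C3. Once 97% of the stretch of the path in which the bonds change lies behind, the electronic energy at B3LYP-D3(BJ)/def2-SVP in the gas phase has come to 30.8 kcal/mol below the minimum at the reactant end of the path; C9-C3 measures 1.71 Å (bond order 0.96). The path goes on beyond the point at 97% of that stretch: the energy there is still 15.5 kcal/mol above the minimum at the product end of the path. The step carries a -46.3 kcal/mol reaction energy in electronic energy between the minima at the two ends of the path at B3LYP-D3(BJ)/def2-SVP in the gas phase.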